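Both reactions start from the same partner, `C#[N+][CH2-]`, and each meets a terminal alkyne. The difluoromethyl member is drawn as `[CH:9]#[N+:2][CH2-:6].FC(F)C[C:3]#[CH:8]>>FC(F)C[C:3]1=[CH:8][CH2:6][N:2]=[CH:9]1`, and the (methoxycarbonyl)methyl member as `[CH:9]#[N+:2][CH2-:6].COC(=O)CC[C:3]#[CH:8]>>COC(=O)CC[C:3]1=[CH:8][CH2:6][N:2]=[CH:9]1`. In both, the alkyne carbon C3 carries a methylene group, while C8 carries hydrogen alone. Two bonds form, C9-C3 and C6-C8. The product holds a five-membered ring.

Beyond that methylene the two chains part. One ends in the difluoromethyl group, and the other continues with a (methoxycarbonyl)methyl group. The change therefore sits on no reacting atom and on no atom next to one.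

What should a group in that place do to the barrier? The forecaster reasoned that neither group would be conjugated with the alkyne. It expected an inductive influence alone, passed through saturated carbon. The difluoromethyl group was expected to withdraw more strongly, sitting one carbon nearer to C3 than the ester. That should make its alkyne a marginally better partner for the nucleophilic ylide. The forecaster expected the difluoromethyl member to have a marginally lower barrier, and it judged the two barriers effectively the same.

What follows is electronic energy at ωB97M-V/def2-TZVP on geometries from B3LYP-D3(BJ)/def2-SVP in the gas phase wherever nothing else is named, with each barrier counted from the separated molecules. On the two barriers, the blind forecast that the two barriers would come out about the same does not hold: the barrier in electronic energy above the separated molecules at ωB97M-V/def2-TZVP//B3LYP-D3(BJ)/def2-SVP in the gas phase for the (methoxycarbonyl)methyl member, 9.2 kcal/mol, is higher than that for the difluoromethyl member, 8.1 kcal/mol. The blind forecast of 0.5 kcal/mol for the gap between the two barriers in electronic energy above the separated molecules at ωB97M-V/def2-TZVP//B3LYP-D3(BJ)/def2-SVP in the gas phase came out 0.6 kcal/mol too small. In the calculation, the barrier in electronic energy above the separated molecules at ωB97M-V/def2-TZVP//B3LYP-D3(BJ)/def2-SVP in the gas phase of the difluoromethyl member lies 1.1 kcal/mol below that of the (methoxycarbonyl)methyl member.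

What do the two transition states look like? For the reading of these structures, charges are IAO charges and bond orders are Wiberg bond orders in the IAO basis, at B3LYP-D3(BJ)/def2-SVP. On the place along the path, the transition state is early in both members.

The bonds to ask about are C9-C3, at the carbon that carries the chain, and then C6-C8, at the terminal carbon. Bond by bond and atom by atom, the two members are about the same in the share of its change in bond order that C9-C3 has made, the share of its change in bond order that C6-C8 has made, the charge on C9, the charge on C6, the charge on C3 and the charge on C8, all at the transition state. The balance between the two forming bonds comes next. At the transition state of the (methoxycarbonyl)methyl member, C6-C8 and C9-C3 are about equally far along.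

Where does the step end? One reaction closes with a reaction energy of -95.8 kcal/mol in electronic energy between the separate, relaxed molecules of the two sides at ωB97M-V/def2-TZVP//B3LYP-D3(BJ)/def2-SVP in the gas phase for the difluoromethyl member. The other closes with a reaction energy of -94.8 kcal/mol in electronic energy between the separate, relaxed molecules of the two sides at ωB97M-V/def2-TZVP//B3LYP-D3(BJ)/def2-SVP in the gas phase for the (methoxycarbonyl)methyl member.

And the barriers at the level that gave the geometries? The barrier in electronic energy above the separated molecules at B3LYP-D3(BJ)/def2-SVP in the gas phase for the (methoxycarbonyl)methyl member, 6.3 kcal/mol, and that for the difluoromethyl member, 6.1 kcal/mol, are about the same.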